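Looking at the two structures, the forecaster thought that the electronics of this pair would be lopsided. Let us write the step on the board and stand back for a moment: `N#Cc1ccc([N:7]=[N+:6]=[N-:8])cc1.N#C[C:1](C#N)=[CH2:5]>>N#Cc1ccc([N:7]2[N:6]=[N:8][C:1](C#N)(C#N)[CH2:5]2)cc1`.

The step drawn here, read from left to right, is a 1,3-dipolar cycloaddition of an azide to an alkene. Partner A is `N#Cc1ccc([N:7]=[N+:6]=[N-:8])cc1`, which bears N6, N7 and N8, and partner B is `[CH2:5]=[C:1](C#N)C#N`, which bears C1 and C5.

We read the drawing slowly. The two cyano groups of the alkene both stand on C1, and C5 is its bare methylene end. N7 carries the para-cyanophenyl ring, and N8 is the other end of the azide chain. In the product N7-C5 and N8-C1 are new bonds, and C5-C1 and N6-N7 each drop to a single bond. The product holds a five-membered ring.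

Let us walk through the forecast at an easy pace, with the structures alone in front of us. The forecaster reasoned that the two cyano groups would make C5 a very electrophilic terminus with a large empty-orbital coefficient. It reasoned that N7 should be the richer end of the azide's filled orbital. The forecaster concluded that the main interaction would be the filled azide orbital with the empty alkene orbital, and that N7 reaching toward C5 would be the sensible pairing. From this the forecaster expected N7-C5 to be already noticeably shortened at the transition state. The forecaster thought that C1 would have little empty-orbital amplitude, and it expected N8-C1 to be still long at that point. The forecaster argued that such a polarised match should keep the barrier down. It reasoned that trading two pi bonds for two sigma bonds and a ring should release plenty of energy. The forecaster concluded that so favourable a step should have its transition state early on the path, with modest geometric progress overall.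

We turn now to the calculation, and we take one thing at a time. The path runs in one stage. We begin with the geometry at the saddle point, where the optimised structure has N7-C5 measuring 1.94 Å at the transition state. The forecast of 1.98 Å for N7-C5 was 0.04 Å too long, which counts as a hit. Next on the board we write N8-C1 measuring 2.36 Å. The forecast of 2.65 Å for N8-C1 was 0.29 Å too long. Beneath these we put the finished ring, with N7-C5 measuring 1.46 Å at the product end of the path and N8-C1 measuring 1.54 Å.

A word on conventions: charges are IAO charges and bond orders are Wiberg bond orders in the IAO basis, at B3LYP-D3(BJ)/def2-SVP. At the saddle point we see N7-C5 with a bond order of 0.46 at the transition state and N8-C1 with a bond order of 0.25. Within the partners we see C5-C1 with a bond order of 1.38 and N6-N8 with a bond order of 2.20. N7-C5 stands at 47% of its change in bond order, and N8-C1 stands at 27% of its change in bond order. The two forming bonds have made 37% of their change in bond order on average. The blind forecast that the transition state would be early holds: the saddle point is early. Next we look across the gap between the partners: partner A has given up 0.12 e of charge at the transition state, and partner B has taken up 0.12 e of charge at the transition state.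

Energies come last on our board. Unless something else is named, an energy here is an electronic energy at ωB97M-V/def2-TZVP on geometries from B3LYP-D3(BJ)/def2-SVP in the gas phase and a barrier is counted from the separated molecules. We start with what it costs to distort each partner. In the calculation, the 17.1 kcal/mol of electronic energy to distort partner A, the 8.6 kcal/mol of electronic energy to distort partner B and the electronic interaction energy of -13.4 kcal/mol between them add up to the barrier of 12.3 kcal/mol in electronic energy above the separated molecules at B3LYP-D3(BJ)/def2-SVP in the gas phase. The electronic distortion energy of partner B at B3LYP-D3(BJ)/def2-SVP in the gas phase, 8.6 kcal/mol, is smaller than that of partner A, 17.1 kcal/mol. One more column remains for the barrier itself. Level after level on the same structures (the saddle point and the minima on both sides, from B3LYP-D3(BJ)/def2-SVP), the barrier in electronic energy above the separated molecules in the gas phase reads 12.3 kcal/mol at B3LYP-D3(BJ)/def2-SVP, 19.3 kcal/mol at M06-2X/def2-TZVP, 11.2 kcal/mol at PBE0-D3(BJ)/def2-SVP, 19.1 kcal/mol at ωB97X-D/def2-TZVP and 17.3 kcal/mol at ωB97M-V/def2-TZVP. The blind forecast of 13.0 kcal/mol for the barrier in electronic energy above the separated molecules at ωB97M-V/def2-TZVP//B3LYP-D3(BJ)/def2-SVP in the gas phase was 4.3 kcal/mol too low.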